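`CCC[C:9]#[N+:7][S-:2].CS[CH:3]=[CH2:6]>>CCC[C:9]1=[N:7][S:2][CH2:6][C@@H:3]1SC`

`[CH:9]#[N+:7][S-:2].CS[CH:3]=[CH2:6]>>CS[C@H:3]1[CH:9]=[N:7][S:2][CH2:6]1`

The two reactions shown share their class: either one, taken from left to right as drawn, is a 1,3-dipolar cycloaddition of a nitrile sulfide to an alkene.

The propyl member and the hydrogen member have the same alkene on the left-hand side: C3 and C6 are joined by a double bond, C3 carries a methylsulfanyl group, and C6 is a methylene end. Its partner on that side is a nitrile sulfide, in which N7 stands between C9 and S2, with a triple bond C9-N7, a single bond to S2, a formal positive charge on N7 and a formal negative charge on S2. The right-hand side of each reaction is one molecule with a five-membered ring. Around that ring run C9, N7, S2, C6 and C3. Two new bonds stand on the right-hand side, C9-C3 and S2-C6. C3-C6 drops to a single bond. C9-N7 is drawn as a double bond there, and its triple bond is gone. The formal charges on N7 and S2 are gone as well, and C3 is drawn as a stereocentre. The one group that is changed sits on C9: the propyl member has a propyl group there, the hydrogen member a hydrogen atom. C9 is itself an atom whose bonds change, and the group stands on it on both sides: on the terminal carbon of the nitrile sulfide on the left-hand side, on the ring carbon joined to C3 and N7 on the right-hand side.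

One definition serves both members: right-hand side less left-hand side, taken between the separate, relaxed molecules of the two sides; the reaction energies compared are electronic ones, for the gas phase; lower means further towards the negative; at 1.0 kcal/mol or less apart, two reaction energies are too close to call; at neither level is a structure relaxed again: reactants and products stand as optimised at B3LYP-D3(BJ)/def2-SVP. The reaction energies at B3LYP-D3(BJ)/def2-SVP are -43.2 kcal/mol (the propyl member) and -46.0 kcal/mol (the hydrogen member); the difference comes to 2.8 kcal/mol, and the lower value belongs to the hydrogen member. For the reaction energy at ωB97M-V/def2-TZVP the calculation returns -48.8 kcal/mol for the propyl member and -52.3 kcal/mol for the hydrogen member: a difference of 3.5 kcal/mol, and the hydrogen member lies lower. Subtracting the propyl member's reaction energy from the hydrogen member's gives the energy of a formal exchange: the hydrogen member's reaction forwards, the propyl member's backwards. Between B3LYP-D3(BJ)/def2-SVP and ωB97M-V/def2-TZVP the shifts in reaction energy are -5.6 kcal/mol for the propyl member, -6.3 kcal/mol for the hydrogen member; that takes the difference from -2.8 kcal/mol to -3.5 kcal/mol: a change of 0.7 kcal/mol. For this class the count runs over 1,131 pairs, which draw on 621 reactions: 0.5 kcal/mol is the median size of a difference's change, 7.4 kcal/mol that of a reaction energy's shift; in eight pairs out of ten the change is 1.1 kcal/mol or less; a lower member is named at B3LYP-D3(BJ)/def2-SVP in 879 pairs; at ωB97M-V/def2-TZVP that member stays lower in 798, gives way in none, and the call is too close in 81; that count includes this pair. Looking ahead to the next pair of this class, carry the difference at B3LYP-D3(BJ)/def2-SVP over unchanged; eight times out of ten the difference at ωB97M-V/def2-TZVP lies within 1.1 kcal/mol of that; the lower member stays the lower in 798 of 879 pairs that can be ranked; for a single reaction energy the median shift is 7.4 kcal/mol, two times the difference's 0.5 kcal/mol or more; the 1.1 kcal/mol reflects how the differences scatter, not how accurate either level is. In this pair the difference changes by 0.7 kcal/mol, within the rule's 1.1 kcal/mol; and the hydrogen member keeps the lower reaction energy from B3LYP-D3(BJ)/def2-SVP to ωB97M-V/def2-TZVP.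

How often such an estimate holds was counted on some computed cases of the class; for further cases it may hold less often.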